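Two bonds have to be dealt with in `COc1ccc(/[CH:5]=[CH:7]\[O:9][CH2:1][CH:6]=[CH2:4])cc1>>COc1ccc([C@@H:5]([CH2:4][CH:6]=[CH2:1])[CH:7]=[O:9])cc1`: C5-C4 forms and O9-C1 breaks. Start with the ether on the left. C5 carries the methoxyphenyl ring and is double-bonded to C7, C7 carries O9, and O9 is joined to the allyl chain through C1. That chain runs C1, C6, C4, with its double bond between C6 and C4. Its end carbon, C4, ends up on C5, and the oxygen parts from C1.

Four more bonds have to adjust. C7-O9 rises to a double bond, giving the aldehyde group, and C5-C7 drops to a single bond. In the chain, C1-C6 rises to a double bond and C6-C4 drops to a single bond, so the allyl chain is attached through the other end in the product.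

As drawn, from left to right, this step is a Claisen-type [3,3]-sigmatropic rearrangement of an allyl vinyl or allyl aryl ether, sulfide or amine.

At the saddle point the reacting atoms form a ring of six atoms, laid out roughly as in the boat form of cyclohexane. That saddle point and the minima on both sides were optimised at B3LYP-D3(BJ)/def2-SVP, and every other level named here is a single point on those same structures. Anyone planning this step asks two things. How high is the barrier on these structures? And what does each of the other levels give for it?

For the energies, the level is B3LYP-D3(BJ)/def2-SVP in the gas phase, the energies are given in electronic energy and a barrier is counted from the reactant at its lowest located minimum, unless something else is named. The level that found the structures gives a 27.7 kcal/mol barrier in electronic energy above the reactant at its lowest located minimum at B3LYP-D3(BJ)/def2-SVP in the gas phase. The first single point, on a new basis set, comes to a 26.2 kcal/mol barrier in electronic energy above the reactant at its lowest located minimum at B3LYP-D3(BJ)/def2-TZVP//B3LYP-D3(BJ)/def2-SVP in the gas phase. A second functional on that same basis set gives a 35.4 kcal/mol barrier in electronic energy above the reactant at its lowest located minimum at ωB97M-V/def2-TZVP//B3LYP-D3(BJ)/def2-SVP in the gas phase. The third set of single points, with another functional and another basis set, stands at a 33.2 kcal/mol barrier in electronic energy above the reactant at its lowest located minimum at ωB97X-D/6-311+G(d,p)//B3LYP-D3(BJ)/def2-SVP in the gas phase.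

What about the product against the reactant? The level that found the structures shows a reaction energy that comes to -14.0 kcal/mol in electronic energy between the reactant and the product, each at its lowest located minimum at B3LYP-D3(BJ)/def2-SVP in the gas phase. The first single point has a reaction energy that comes to -14.5 kcal/mol in electronic energy between the reactant and the product, each at its lowest located minimum at B3LYP-D3(BJ)/def2-TZVP//B3LYP-D3(BJ)/def2-SVP in the gas phase. The second functional on that basis set gives a reaction energy that comes to -17.1 kcal/mol in electronic energy between the reactant and the product, each at its lowest located minimum at ωB97M-V/def2-TZVP//B3LYP-D3(BJ)/def2-SVP in the gas phase. The third set of single points shows a reaction energy that comes to -18.7 kcal/mol in electronic energy between the reactant and the product, each at its lowest located minimum at ωB97X-D/6-311+G(d,p)//B3LYP-D3(BJ)/def2-SVP in the gas phase.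

Now each barrier goes beside the one from the level of the geometry, in the same sequence. Take the first single point again: going from B3LYP-D3(BJ)/def2-SVP to B3LYP-D3(BJ)/def2-TZVP//B3LYP-D3(BJ)/def2-SVP, in electronic energy in the gas phase, lowers the barrier, counted from the reactant at its lowest located minimum, by 1.5 kcal/mol. For the second functional, going from B3LYP-D3(BJ)/def2-SVP to ωB97M-V/def2-TZVP//B3LYP-D3(BJ)/def2-SVP, in electronic energy in the gas phase, raises the barrier, counted from the reactant at its lowest located minimum, by 7.7 kcal/mol. The third set of single points remains: going from B3LYP-D3(BJ)/def2-SVP to ωB97X-D/6-311+G(d,p)//B3LYP-D3(BJ)/def2-SVP, in electronic energy in the gas phase, raises the barrier, counted from the reactant at its lowest located minimum, by 5.5 kcal/mol.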